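I start with the drawing: `C[Si](C)(C)[C:1]1=[C:4](Cl)[C@H:2]2CC[C@@H:6]1[C:8]2=[O:3]>>C[Si](C)(C)[C:1]1=[CH:6]CC[CH:2]=[C:4]1Cl.[C-:8]#[O+:3]`. On the left, C8 is the carbonyl carbon, double-bonded to O3, and it is bonded to C2 and to C6. C1 carries the trimethylsilyl group and C4 carries the chlorine. C1 is bonded to C6, C4 is bonded to C2, and C1 and C4 share a double bond. The skeleton holds a six-membered carbon ring with a one-carbon bridge across it. On the right, C8 and O3 stand alone as carbon monoxide. C2-C8 breaks. C6-C8 breaks. C2-C4 rises to a double bond, C1-C6 rises to a double bond, C8-O3 rises to a triple bond, and C4-C1 drops to a single bond.

The step drawn here, read from left to right, is a cheletropic loss of carbon monoxide from a cyclic ketone to a diene.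

Now my questions. How high is the barrier? Which number do I call the barrier? How far does it move from one kind of energy to the next? From where do I count it?

I settle the terms before I touch an energy. The level is ωB97M-V/def2-TZVP//B3LYP-D3(BJ)/def2-SVP in the gas phase, the energies are given in electronic energy and a barrier is counted from the reactant at its lowest located minimum, unless something else is named. I begin with the bare electronic energy: the step carries a barrier of 38.3 kcal/mol above the reactant at its lowest located minimum, in electronic energy at ωB97M-V/def2-TZVP//B3LYP-D3(BJ)/def2-SVP in the gas phase.

Next I take zero-point energy, and I write down a barrier of 35.7 kcal/mol above the reactant at its lowest located minimum, in electronic energy with zero-point energy at ωB97M-V/def2-TZVP//B3LYP-D3(BJ)/def2-SVP in the gas phase. Going from electronic energy to electronic energy with zero-point energy at B3LYP-D3(BJ)/def2-SVP in the gas phase lowers the barrier, counted from the reactant at its lowest located minimum, by 2.6 kcal/mol.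

Now enthalpy. The enthalpy of activation is the heat content of the transition state minus that of the reactant, with vibrational and thermal terms included. I note a barrier of 36.1 kcal/mol above the reactant at its lowest located minimum, in enthalpy at ωB97M-V/def2-TZVP//B3LYP-D3(BJ)/def2-SVP in the gas phase.

Free energy comes next, and I take a barrier of 35.5 kcal/mol above the reactant at its lowest located minimum, in free energy (harmonic, 1 atm) at ωB97M-V/def2-TZVP//B3LYP-D3(BJ)/def2-SVP in the gas phase. I switch the standard state and write a barrier of 35.5 kcal/mol above the reactant at its lowest located minimum, in free energy (harmonic, 1 M) at ωB97M-V/def2-TZVP//B3LYP-D3(BJ)/def2-SVP in the gas phase. Now the low modes: I take a barrier of 35.5 kcal/mol above the reactant at its lowest located minimum, in free energy (low modes after Grimme, 1 atm) at ωB97M-V/def2-TZVP//B3LYP-D3(BJ)/def2-SVP in the gas phase. My last stop on this road is the low-mode treatment at the other standard state, where I land on a barrier of 35.5 kcal/mol above the reactant at its lowest located minimum, in free energy (low modes after Grimme, 1 M) at ωB97M-V/def2-TZVP//B3LYP-D3(BJ)/def2-SVP in the gas phase.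

Now the zero. The left side is one molecule. The minimum at the reactant end of the path is a starting point of its own, and from it I count a barrier of 38.3 kcal/mol above the minimum at the reactant end of the path, in electronic energy at ωB97M-V/def2-TZVP//B3LYP-D3(BJ)/def2-SVP in the gas phase.

Where does the step lead? The step shows a 7.2 kcal/mol reaction energy between the minima at the two ends of the path, in electronic energy at ωB97M-V/def2-TZVP//B3LYP-D3(BJ)/def2-SVP in the gas phase. The path has an 8.7 kcal/mol reaction energy between the minima at the two ends of the path, in electronic energy at B3LYP-D3(BJ)/def2-SVP in the gas phase.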